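Question: how does the ring close in the reaction below, which of its new bonds changes first, and how high is the barrier?

Answer: The reaction as drawn is `[CH2:2]=[S+:5][O-:8].O=C(c1ccco1)[CH:6]=[CH2:4]>>O=C(c1ccco1)[C@@H:6]1[O:8][S:5][CH2:2][CH2:4]1`. Read from the left, C2 is a methylene end bonded to S5, and S5 is in turn bonded to O8; S5 has the formal positive charge and O8 the formal negative one. In the second molecule, C4 is the terminal methylene end of the carbon-carbon double bond and C6 is the other carbon of that bond. C6 bears the carbonyl group, and the carbonyl carbon carries the furan ring, attached at the ring carbon next to the ring oxygen. C2 and C4 carry hydrogens alone.

As drawn, from left to right, this step is a 1,3-dipolar cycloaddition of a sulfine (a thiocarbonyl oxide) to an alkene.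

Comparing the two sides of the drawing, two bonds form: C2-C4 and O8-C6. C2-S5 drops to a single bond, and C4-C6 drops to a single bond. Going round the new ring from O8 one meets S5, C2, C4 and C6, and C6 is joined back to O8. The carbonyl group and the furan ring stay outside this ring, on C6.

The drawing leaves the heights and the timing open, and these come from the calculation. Energies are given in electronic energy at B3LYP-D3(BJ)/def2-SVP in the gas phase, unless something else is named, and a barrier is counted from the complex of the two partners. Bond orders are Wiberg bond orders in the IAO basis.

Follow the path from the reactant end. The atoms to watch are C2 and C4, and O8 and C6. 1% into the stretch of the path in which the bonds change, the electronic energy at B3LYP-D3(BJ)/def2-SVP in the gas phase stands at 4.8 kcal/mol above the complex of the two partners; C2-C4 is 2.67 Å long (bond order 0.07), O8-C6 is 2.66 Å long (0.05).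

Where does the transition state lie? The transition state lies at 36% of the stretch of the path in which the bonds change. Judged by how far the bond changes have come, the transition state is early. The energy of that structure gives the height of the step: the calculation finds a barrier in electronic energy above the complex of the two partners at B3LYP-D3(BJ)/def2-SVP in the gas phase that comes to 12.9 kcal/mol. Beside it stands a barrier in electronic energy above the complex of the two partners at ωB97M-V/def2-TZVP//B3LYP-D3(BJ)/def2-SVP in the gas phase that comes to 21.0 kcal/mol.

Do C2-C4 and O8-C6 change together or one after the other? Along the path C2-C4 changes before O8-C6. C2-C4 is half changed at 38% of the stretch of the path in which the bonds change, and O8-C6 is half changed at 63% of that stretch.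

Which of the two has come further at the transition state? C2-C4 is further along than O8-C6 at the transition state. The path has a single stage.

Look once more at C2-C4 and O8-C6 on the other side of the barrier. 96% into the stretch of the path in which the bonds change, the electronic energy at B3LYP-D3(BJ)/def2-SVP in the gas phase stands at 23.5 kcal/mol below the complex of the two partners; C2-C4 is 1.54 Å long (bond order 1.00), O8-C6 is 1.65 Å long (0.85). At 96% of that stretch the path is not yet at its end: the energy there lies 10.9 kcal/mol above the minimum at the product end of the path. The step as a whole comes with a -34.4 kcal/mol reaction energy in electronic energy between the minima at the two ends of the path at B3LYP-D3(BJ)/def2-SVP in the gas phase. Oxidised sulfur needs a larger basis than def2-SVP. B3LYP-D3(BJ)/def2-SVP puts this step's reaction energy too low: on the same geometries ωB97M-V/def2-TZVP gives -28.7 kcal/mol.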